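Start with the groups that sit on the reacting atoms in `COC(=O)[CH:2]=[N+:6]=[N-:1].CS(=O)(=O)[C:9]#[N:3]>>COC(=O)[C@H:2]1[N:6]=[N:1][N:3]=[C:9]1S(C)(=O)=O`. The step drawn here, read from left to right, is a 1,3-dipolar cycloaddition of a diazo compound to a nitrile.

The diazo compound `COC(=O)[CH:2]=[N+:6]=[N-:1]` carries two things on C2: one hydrogen and a methyl ester group, attached through its carbonyl carbon. C2 is double-bonded to N6, the middle nitrogen of the diazo group, and N6 bears the formal plus charge. The end nitrogen, N1, bears the formal minus charge and has no substituent.

The nitrile `CS(=O)(=O)[C:9]#[N:3]` has a methylsulfonyl group on C9, attached through sulfur, and that sulfur also holds two oxygens and a methyl group. C9 is triple-bonded to N3, the end atom of this molecule, and neither of these two atoms has a formal charge. The reacting atoms are therefore C2, N6 and N1 from the diazo compound, and C9 and N3 from the nitrile.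

Two bonds form, and each links one molecule to the other. C2-C9 joins the diazo carbon to the nitrile carbon. N1-N3 joins the end nitrogen of the diazo group to the nitrile nitrogen. C2-N6 drops to a single bond, and C9-N3 drops to a double bond. No atom leaves either molecule.

The product `COC(=O)[C@H:2]1[N:6]=[N:1][N:3]=[C:9]1S(C)(=O)=O` holds every atom of both partners and has a new five-membered ring of two carbons and three nitrogens, with the nitrogens in an unbroken row. The formal charges on N6 and N1 are gone. C2 now has four single bonds, to its hydrogen, the ester carbon, N6 and C9, and it is drawn as a stereocentre. C9, double-bonded to N3, bears the methylsulfonyl group.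

B3LYP-D3(BJ)/def2-SVP for energies, geometries and harmonic frequencies alike, ideal gases at 298.15 K and 1 atm each; in this class two molecules meet at the saddle point, and barriers count from the separated molecules. A Gibbs free energy of activation adds to the electronic barrier the changes in zero-point energy, thermal enthalpy and, times minus the temperature, entropy. A correction of +14.4 kcal/mol leads from 3.6 kcal/mol in electronic energy to 18.0 kcal/mol in free energy. By itself the entropy term is +13.7 kcal/mol: two molecules that moved freely are one unit at the saddle point, and that motion is now vibration. 47 reactions of the class are counted: their median correction is +13.9 kcal/mol, and four of five run from +12.7 kcal/mol to +14.6 kcal/mol; here it lies inside that range. Among these reactions a correction of +13.9 kcal/mol brought the electronic barrier to the one in free energy, within a margin of 1.2 kcal/mol, in at least four cases in five. 3.6 kcal/mol plus 13.9 kcal/mol makes 17.5 kcal/mol; computed: 18.0 kcal/mol; the gap, 0.5 kcal/mol, lies inside the margin. On the same geometries the more reliable ωB97M-V/def2-TZVP gives this step an electronic barrier of 11.8 kcal/mol.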